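How do I read this step from its drawing, and what does its barrier come to?

Let us take it slowly. Start from the drawing and read the groups on the reacting atoms straight from it: `C[C:5]1(C)[O:8]O[C@H:6]1[OH:1]>>C[C:5](C)([OH:1])[CH:6]1O[O:8]1`. Two carbon-oxygen bonds form and two carbon-oxygen bonds break: this pattern the step shares with the other members of its class, steps that start from one molecule, all from two public data sets, all recomputed at one level. The sorting looks at the changing bonds and at which of them share an atom, at nothing beyond in the molecule; the members hold up to 9 non-hydrogen atoms.

The reactant `C[C:5]1(C)[O:8]O[C@H:6]1[OH:1]` is a four-membered ring of two carbons and two oxygens, with the oxygens bonded to each other and the carbons bonded to each other. C5 bears two methyl groups and no hydrogen. C6 is a drawn stereocentre and bears one hydrogen and a hydroxyl group, whose oxygen is O1. O8 is the ring oxygen on C5, and the unlabelled ring oxygen stands on C6. Three of the reacting atoms, C5, C6 and O8, are ring members, and O1 lies outside the ring.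

C5-O8 is a bond of the ring: it breaks, and the ring opens at C5. C6-O1 joins the ring to its hydroxyl group, and it breaks too. C5-O1 forms between the hydroxyl oxygen and the carbon with the methyl groups. C6-O8 forms and closes a new ring. At the saddle point, C5, O1, C6 and O8 form a ring of four atoms. New in the product `C[C:5](C)([OH:1])[CH:6]1O[O:8]1` is a three-membered ring of C6 and the two oxygens, and C5 now bears the hydroxyl group along with its two methyl groups.

One level throughout, B3LYP-D3(BJ)/def2-SVP, geometries and harmonic frequencies included; 298.15 K, an ideal gas at 1 atm; in this class one molecule passes through the saddle point; each barrier is taken from the minimum at the reactant end of the path. The Gibbs free energy of activation is the electronic barrier plus the changes in zero-point energy and thermal enthalpy, plus the entropy term, which is minus the temperature times the change in entropy. This step's barrier: 72.0 kcal/mol in electronic energy, 69.4 kcal/mol in free energy; the correction is -2.6 kcal/mol. Counted over 127 of the class's steps, the correction has a median of -3.5 kcal/mol; the middle four fifths reach from -4.9 kcal/mol to -2.6 kcal/mol; the step told here lies at the upper end of that range. A margin of 1.4 kcal/mol around the electronic barrier less 3.5 kcal/mol took in at least four in five of these steps: keep it for a further step. For this step the median correction gives 68.5 kcal/mol, the computed barrier 69.4 kcal/mol: a gap of 0.9 kcal/mol, inside the margin.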